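A: Start with `O=[C:3]1[CH:4]=[C:7](c2ccco2)[CH2:2]1`. It is a four-membered ring with a carbonyl group on C3, a furan ring bonded to C7, and a methylene, C2, joining C3 and C7. C4 carries one hydrogen and is double-bonded to C7.

B: So the furan ring is bonded directly to an atom of the double bond. What happens to this ring?

A: The step as drawn is `O=[C:3]1[CH:4]=[C:7](c2ccco2)[CH2:2]1>>O=[C:3]=[CH:4][C:7](c1ccco1)=[CH2:2]`.

B: Name it.

A: The step drawn here, read from left to right, is an electrocyclic ring opening of a cyclobutenone to a vinylketene.

B: Which bonds are involved?

A: For the bonds, the charges are IAO charges and the bond orders are of Wiberg's kind, in the IAO basis, at B3LYP-D3(BJ)/def2-SVP. One bond breaks, C3-C2. C3-C4 rises to a double bond, C7-C2 rises to a double bond, and C4-C7 drops to a single bond.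

B: How far does C3-C2 stretch on the way to the saddle point?

A: In the calculation the path runs from a C3-C2 distance of 1.57 Å at the reactant end of the path to a C3-C2 distance of 2.11 Å at the transition state.

B: And how has its bond order moved?

A: C3-C2 has covered 56% of the way to its product bond order. Beside it stand C3-C4 with a bond order of 1.36, C7-C2 with a bond order of 1.30 and C4-C7 with a bond order of 1.32.

B: Where does that put the saddle point between the two ends, and how many stages does the change take?

A: The saddle point is central, and along the path the bonds change in one stage.

B: Does charge shift between the two atoms of the breaking bond?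

A: The path begins with C3 with a charge of 0.37 e at the reactant end of the path and C2 with a charge of -0.30 e. At the saddle point the calculation has C3 with a charge of 0.40 e at the transition state and C2 with a charge of -0.38 e.

B: How high is the climb?

A: Unless something else is named, an energy here is a free energy (harmonic, 1 atm) at ωB97M-V/def2-TZVP on geometries from B3LYP-D3(BJ)/def2-SVP in the gas phase and a barrier is counted from the minimum at the reactant end of the path. In the calculation, the barrier in free energy (harmonic, 1 atm) above the minimum at the reactant end of the path in the gas phase, always with the saddle point and the minima on both sides as optimised at B3LYP-D3(BJ)/def2-SVP, comes to 23.5 kcal/mol at B3LYP-D3(BJ)/def2-SVP, 24.2 kcal/mol at B3LYP-D3(BJ)/6-31G(d), 22.2 kcal/mol at B3LYP-D3(BJ)/def2-TZVP, 25.5 kcal/mol at M06-2X/def2-TZVP and 25.9 kcal/mol at ωB97M-V/def2-TZVP.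

B: And where does the step end?

A: The open-chain product lies at a -0.7 kcal/mol reaction energy at ωB97M-V/def2-TZVP//B3LYP-D3(BJ)/def2-SVP in the gas phase, in free energy (harmonic, 1 atm), between the minima at the two ends of the path.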